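As drawn, `[H]/N=[CH:1]/[N:3]=[C:6](N)N>>N=[C:1]=[N:3][CH:6](N)N` places an imino group and H1 on C1, two amino groups on C6, and N3 between those two carbons.

The steps of one class all share one pattern of changing bonds between the same elements; in this step a carbon-hydrogen bond forms, a carbon-hydrogen bond breaks, a carbon-nitrogen single bond becomes a double bond and a carbon-nitrogen double bond becomes a single bond; the members are steps that start from one molecule, taken from two public data sets and computed anew. For the class it counts which bonds change and which of them share an atom, nothing else in the molecule; no member has more than 8 non-hydrogen atoms.

Each side of the arrow is a single molecule, and the two are isomers. The reactant is an open chain of six non-hydrogen atoms, and no atom in either structure bears a formal charge. N3 bears no hydrogen; it is doubly bound to C6 and singly bound to C1. C1 holds its imino group by a double bond, and the imino nitrogen carries one hydrogen. H1 is the only hydrogen on C1, and C6 has none in the reactant. Each amino group is joined to C6 by a single bond. C1-H1 breaks and C6-H1 forms. C1-N3 rises to a double bond and C6-N3 drops to a single bond. At the saddle point the reacting atoms C1, N3, C6 and H1 form a ring of four atoms. New in the product are the double bond C1-N3, which gives C1 two double bonds and no hydrogen, and the bond C6-H1, which makes C6 a saturated carbon bearing H1, N3 and both amino groups.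

Measured from the minimum at the reactant end of the path, the two barriers share one level, B3LYP-D3(BJ)/def2-SVP in the gas phase, which also gave geometries and harmonic frequencies; in this class one molecule passes through the saddle point. The energy that vibrations keep at absolute zero, the zero-point energy, differs between starting point and saddle point: that difference is added to the electronic barrier. This step's barrier: 67.1 kcal/mol in electronic energy, 62.9 kcal/mol with zero-point energy; the correction is -4.2 kcal/mol. In the 46 steps counted for this class the median correction is -3.9 kcal/mol, four in five from -4.9 kcal/mol to -3.4 kcal/mol; this step's correction lies inside that range. With 3.9 kcal/mol taken off, the electronic barrier met the barrier with zero-point energy within 1.0 kcal/mol in at least four of five counted steps; the same serves for a further step of the class. Applied here the rule yields 63.2 kcal/mol, the calculation 62.9 kcal/mol; that leaves 0.3 kcal/mol, which is inside the margin.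

How often such an estimate holds was counted on some computed cases of the class; for further cases it may hold less often.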